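Which bonds change in this step, and what can I carry over to a further step of the same kind? Take the reaction as drawn, `COC(=O)N[C:7](COC/[CH:5]=[CH:1]/[CH:2]=[CH2:6])=[CH2:4]>>COC(=O)N[C@:7]12COC[C@H:5]1[CH:1]=[CH:2][CH2:6][CH2:4]2`, and read the groups at its reacting atoms. C7 carries a nitrogen bearing a methoxycarbonyl group, and also a methylene joined through an ether oxygen to another methylene on C5. C4 is a bare methylene end, double-bonded to C7, and C6 is a bare methylene end, double-bonded to C2. The step drawn here, read from left to right, is an intramolecular Diels-Alder reaction. On the left stands one open chain that holds both reacting units: a diene running from C5 through C1 and C2 to C6, and the double bond C4-C7. On the right stands a bicycle: a six-membered carbon ring of C7, C5, C1, C2, C6 and C4, fused along C5-C7 to a five-membered ring that holds the oxygen. Two bonds form, C6-C4 and C5-C7. No bond is gone outright: C1-C5, C6-C2 and C4-C7 each drops to a single bond, and C2-C1 rises to a double bond. The ring-fusion atoms are C7, bearing the nitrogen, and C5, bearing a hydrogen, each drawn with defined stereochemistry. A reaction energy is the difference between the reactant and the product, each at its lowest located minimum; the energies are electronic, in the gas phase; both levels are run on one set of geometries, from B3LYP-D3(BJ)/def2-SVP. The reaction energy of this step is -32.3 kcal/mol at B3LYP-D3(BJ)/def2-SVP, -37.1 kcal/mol at ωB97M-V/def2-TZVP, a shift of -4.8 kcal/mol. Over 360 counted steps of this class, shifts run from -4.9 kcal/mol to -2.0 kcal/mol in eight cases of ten, with a median of -3.7 kcal/mol; among those counted, this step lies inside that span. For a further step of this class, the estimate of the reaction energy at ωB97M-V/def2-TZVP is the value at B3LYP-D3(BJ)/def2-SVP less 3.7 kcal/mol, with a margin of 1.7 kcal/mol (how far that span reaches from its median); such a margin covers the move from one level to the other and says nothing of the error left at the second. Applied to this step, the rule turns -32.3 kcal/mol into -36.0 kcal/mol (less 3.7 kcal/mol); the value computed at ωB97M-V/def2-TZVP is -37.1 kcal/mol; the difference, 1.1 kcal/mol, is inside the margin.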